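`c1cc(/[CH:2]=[CH:3]/[CH2:7][N:8]=[N+:5]=[N-:1])ccn1>>c1cc([C@@H:2]([N:1]=[N+:5]=[N-:8])[CH:3]=[CH2:7])ccn1`

`CC(C)(C)/[CH:2]=[CH:3]/[CH2:7][N:8]=[N+:5]=[N-:1]>>CC(C)(C)[C@@H:2]([CH:3]=[CH2:7])[N:1]=[N+:5]=[N-:8]`

The pair shown is made of two reactions of a single class: from left to right as drawn, a [3,3]-sigmatropic shift of an allylic azide (Winstein rearrangement) each time.

The 4-pyridyl member and the tert-butyl member share the same six reacting atoms: the carbons C2, C3 and C7 and the azide nitrogens N8, N5 and N1. On each left-hand side stands an allylic azide with N8 bonded to C7 and N1 at the free end of the azide group. On each right-hand side stands an isomeric allylic azide with N1 as the attached nitrogen and N8 at the free end. In both reactions the N1-C2 bond forms and the N8-C7 bond breaks; C7-C3 rises to a double bond and C3-C2 drops to a single bond. The one group that is changed stands on C2: a pyridine ring in the 4-pyridyl member, joined through the ring carbon opposite the ring nitrogen, and a tert-butyl group in the tert-butyl member, joined through its quaternary carbon. C2 is itself an atom whose bonds change, so on both sides the group sits directly on such an atom. On the left-hand side C2 carries the group and one hydrogen; on the right-hand side it also carries N1 and is a stereocentre.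

The structures of reactants and products were optimised once, at B3LYP-D3(BJ)/def2-SVP, and both levels use them; either member's reaction energy is a difference between the reactant and the product, each at its lowest located minimum: right-hand side less left-hand side; two reaction energies within 1.0 kcal/mol of each other are too close to call; otherwise the more negative one is named as the lower; gas phase and electronic energy are common to the four reaction energies. At B3LYP/def2-SVP the 4-pyridyl member shows a reaction energy of 5.5 kcal/mol, the tert-butyl member one of 1.8 kcal/mol: a difference of 3.7 kcal/mol, and the tert-butyl member lies lower. At B3LYP-D3(BJ)/def2-SVP the reaction energy of the 4-pyridyl member is 4.1 kcal/mol and that of the tert-butyl member 0.1 kcal/mol, so that the tert-butyl member lies 4.0 kcal/mol lower. The difference, the tert-butyl member's reaction energy less the 4-pyridyl member's, is itself a reaction energy: that of a formal exchange, the tert-butyl member's reaction run forwards and the 4-pyridyl member's run backwards. On going from B3LYP/def2-SVP to B3LYP-D3(BJ)/def2-SVP the reaction energy of the 4-pyridyl member shifts by -1.4 kcal/mol, the one of the tert-butyl member by -1.7 kcal/mol; the difference reads -3.7 kcal/mol at B3LYP/def2-SVP and -4.0 kcal/mol at B3LYP-D3(BJ)/def2-SVP and so changes by 0.3 kcal/mol. In this class, where 106 pairs of 82 reactions are counted, signs aside, the median is 0.6 kcal/mol for a reaction energy's shift and 0.4 kcal/mol for a difference's change, and 0.9 kcal/mol bounds the change in eight pairs out of ten; ranking is possible at B3LYP/def2-SVP for 81 pairs: at B3LYP-D3(BJ)/def2-SVP the ranking comes out the same in 77, opposite in 1, too close to call in 3; this pair was itself counted. If a further pair from the class is to be judged, estimate the difference at B3LYP-D3(BJ)/def2-SVP by the one at B3LYP/def2-SVP; eight times out of ten the two lie within 0.9 kcal/mol; of the 81 ranked pairs the ranking survives in 77; one reaction energy alone shifts by 0.6 kcal/mol in the median, more than the 0.4 kcal/mol of a difference but short of double; the 0.9 kcal/mol reflects how the differences scatter, not how accurate either level is. This pair: a change of 0.3 kcal/mol in the difference, within the 0.9 kcal/mol that covers eight pairs in ten; the tert-butyl member stays the lower member, at B3LYP/def2-SVP and at B3LYP-D3(BJ)/def2-SVP.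

How often such an estimate holds was counted on some computed cases of the class; for further cases it may hold less often.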